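`CC(=O)[N-:2][N+:8](C)=[CH2:1].C[C:9]#[C:6]Br`

Read as drawn, the nitrogen N2 carries a formal negative charge and an acetyl group, its neighbour N8 carries a formal positive charge and a methyl group, and the methylene carbon C1 is double-bonded to N8; in the alkyne, C6 bears bromine and C9 bears a methyl group: `CC(=O)[N-:2][N+:8](C)=[CH2:1].C[C:9]#[C:6]Br>>CC(=O)[N:2]1[N:8](C)[CH2:1][C:9](C)=[C:6]1Br`. The step drawn here, read from left to right, is a 1,3-dipolar cycloaddition of an azomethine imine to an alkyne.

The azomethine imine `[CH2:1]=[N+:8](C)[N-:2]C(C)=O` is an open chain of three atoms, C1, N8 and N2, and its two ends are the reacting termini. At one end, C1 holds two hydrogens and its double bond to N8. At the other end, N2 is joined to N8 and to the carbon of the acetyl group. The alkyne `C[C:9]#[C:6]Br` is a short chain with a triple bond between C9 and C6, and each of these two carbons has one substituent.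

The drawn pairing joins the methylene end to the methyl-bearing alkyne carbon and the acetyl-bearing nitrogen to the bromine-bearing alkyne carbon. Two bonds form: C1-C9 and N2-C6. C1-N8 drops to a single bond, and C9-C6 drops from a triple to a double bond. The nitrogen-nitrogen bond is drawn single on both sides of the arrow, and the acetyl group keeps its carbon-oxygen double bond.

The product `CC(=O)[N:2]1[C:6](Br)=[C:9](C)[CH2:1][N:8]1C` is a neutral five-membered ring with two adjacent nitrogens, and the formal charges of N2 and N8 are gone. Its new features are the ring itself and a ring double bond between C9 and C6, where C6 now bears both bromine and N2.

Both barriers count from the separated molecules, at B3LYP-D3(BJ)/def2-SVP in the gas phase, with geometries and harmonic frequencies of that level; in this class two molecules meet at the saddle point. Added here is the change in zero-point energy, the energy that a molecule's vibrations keep even at absolute zero. This reaction's barrier: 8.6 kcal/mol in electronic energy, 9.5 kcal/mol with zero-point energy; the correction is +0.9 kcal/mol. 54 reactions counted for the class: a median correction of +1.0 kcal/mol, four in five between +0.7 kcal/mol and +1.2 kcal/mol. What to try on a further reaction of the class: add 1.0 kcal/mol, allow a margin of 0.3 kcal/mol; at least four cases in five stayed inside that. For this reaction the sum is 9.6 kcal/mol, the computed barrier 9.5 kcal/mol: a gap of 0.1 kcal/mol, inside the margin.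

How often such an estimate holds was counted on some computed cases of the class; for further cases it may hold less often.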